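In `CC(=O)[N-:6][N+:8](C)=[CH2:5].O=[N+]([O-])[CH:2]=[CH2:7]>>CC(=O)[N:6]1[N:8](C)[CH2:5][CH2:7][C@H:2]1[N+](=O)[O-]` the bonds to be made are C5-C7 and N6-C2, and no bond is broken outright: C5-N8 drops to a single bond, and C7-C2 drops to a single bond. The step drawn here, read from left to right, is a 1,3-dipolar cycloaddition of an azomethine imine to an alkene. The left side holds two molecules. One, `[CH2:5]=[N+:8](C)[N-:6]C(C)=O`, is the azomethine imine: N6 carries a formal negative charge and an acetyl group, and it is bonded to N8, which carries a formal positive charge and a methyl group and stands doubly bonded to the methylene carbon C5. The other, `[CH2:7]=[CH:2][N+](=O)[O-]`, is nitroethene: its alkene joins C2, which bears the nitro group and one hydrogen, to the methylene end C7. The right side holds one molecule, `CC(=O)[N:6]1[C@H:2]([N+](=O)[O-])[CH2:7][CH2:5][N:8]1C`, with a five-membered ring of N6, N8, C5, C7 and C2. The new carbon-carbon link joins two methylene carbons, and the new carbon-nitrogen link joins the acetyl-bearing nitrogen to the nitro-bearing carbon. The formal charges on N6 and N8 are gone on the product side. C2 is a stereocentre there, drawn as one configuration.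

The comparison is of electronic energies in the gas phase; one set of geometries, optimised at B3LYP-D3(BJ)/def2-SVP, serves both levels; reaction energies are differences between the separate, relaxed molecules of the two sides. From B3LYP-D3(BJ)/def2-SVP to ωB97M-V/def2-TZVP this step's reaction energy goes from -50.7 kcal/mol to -52.5 kcal/mol; the shift is -1.8 kcal/mol. Over 238 counted steps of this class, the shift has its median at -1.9 kcal/mol; -2.9 kcal/mol to -0.7 kcal/mol holds eight of ten; this step, one of those counted, lies inside that span. As to a further step of the class, the class's rule gives that step's reaction energy at ωB97M-V/def2-TZVP as the one at B3LYP-D3(BJ)/def2-SVP less 1.9 kcal/mol, usually to within 1.2 kcal/mol (how far that span reaches from its median); the margin is on the shift between the two levels alone, not on how accurate either level is. On this step: -50.7 kcal/mol less 1.9 kcal/mol gives -52.6 kcal/mol; the calculation at ωB97M-V/def2-TZVP has -52.5 kcal/mol; the two values lie 0.1 kcal/mol apart, inside the margin.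

How often such an estimate holds was counted on some computed cases of the class; for further cases it may hold less often.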